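What does swapping the methyl end of the side chain for a methoxymethyl group do to the loss of nitrogen from this ring?

The single change sits at the tip of the side chain: a methyl group in one molecule, a methoxymethyl group in the other. Here is the methyl member as it reacts: `CC[C:6]1([O:2]C(C)C)[N:9]=[N:8]1>>CC[C:6][O:2]C(C)C.[N:9]#[N:8]`. The methoxymethyl member starts from `COCCC1(OC(C)C)N=N1`.

Read the drawing atom by atom. The ring in both molecules has three atoms. Its carbon is C6, and its two nitrogens, N8 and N9, are joined by a double bond. C6 also carries O2 of an isopropoxy group and a methylene group of the side chain. Both C6-N9 and C6-N8 break, N8 and N9 leave as a nitrogen molecule, and C6 ends with two bonds, to O2 and to the methylene. The varied group stands on that methylene, two bonds from C6. The change is therefore further off: neither on an atom that loses a bond nor next to one.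

Two questions are open. Does a change placed there reach the barrier of the step? And how long are the two breaking bonds at each transition state?

Begin with the energies: unless something else is named, an energy here is an electronic energy at ωB97M-V/def2-TZVP on geometries from B3LYP-D3(BJ)/def2-SVP in the gas phase and a barrier is counted from the reactant at its lowest located minimum. In the calculation, from the methoxymethyl member to the methyl member the barrier in electronic energy above the reactant at its lowest located minimum at ωB97M-V/def2-TZVP//B3LYP-D3(BJ)/def2-SVP in the gas phase goes down by 1.3 kcal/mol, from 31.6 kcal/mol to 30.3 kcal/mol. For the same pair, the barrier in electronic energy above the reactant at its lowest located minimum at B3LYP-D3(BJ)/def2-SVP in the gas phase for the methyl member, 28.4 kcal/mol, is lower than that for the methoxymethyl member, 30.2 kcal/mol.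

Now look inside the two transition states. Talk of how far bonds have changed needs a definition: by bond order is meant the Wiberg bond order in the IAO basis, at B3LYP-D3(BJ)/def2-SVP. Where on the path do the two transition states lie? The transition state is early in both members. And how far and how evenly have the two breaking bonds moved? The two members are about the same in the mean share of their change in bond order that the two breaking bonds have made and the synchronicity, all at the transition state.

Now the distances, one bond at a time. Take C6-N9, the bond to N9 in the drawing. C6-N9 at the transition state of the methyl member, 2.01 Å, is longer than that bond at the transition state of the methoxymethyl member, 1.71 Å. Then take C6-N8. C6-N8 at the transition state of the methoxymethyl member, 2.01 Å, is longer than that bond at the transition state of the methyl member, 1.72 Å.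

Look at the methyl member alone: C6-N9 at the transition state of the methyl member, 2.01 Å, is longer than C6-N8, 1.72 Å. Then the methoxymethyl member alone: C6-N8 at the transition state of the methoxymethyl member, 2.01 Å, is longer than C6-N9, 1.71 Å.

Where does the step end? The products are a nitrogen molecule and the chain with its two-bonded carbon. The reaction energy in electronic energy between the separate, relaxed molecules of the two sides at ωB97M-V/def2-TZVP//B3LYP-D3(BJ)/def2-SVP in the gas phase for the methoxymethyl member, -0.9 kcal/mol, and that for the methyl member, 0.0 kcal/mol, are about the same.

Does the barrier go along with the C6-N9 distance at the transition state?

In this pair the lower barrier in electronic energy above the reactant at its lowest located minimum at ωB97M-V/def2-TZVP//B3LYP-D3(BJ)/def2-SVP in the gas phase goes with the longer C6-N9 distance at the transition state.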